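Question: for the fragmentation `C=[CH:8]/[N:9]=[C:3](/C)[N:2](N)[CH3:7]>>N[N:2]=[CH2:7].C[C:3]#[N:9].C=[CH2:8]`, how high is the barrier, and how far does that number differ among the levels applied to the optimised geometries?

Answer. Start from the reactant `C=[CH:8]/[N:9]=[C:3](/C)[N:2](N)[CH3:7]` as drawn. N2 carries three groups: an amino group, the methyl carbon C7 with the hydrogen H7, and the carbon C3. C3 bears a methyl group and is joined to N9 by a double bond. N9 in turn is bonded to C8, the inner carbon of a vinyl group. The chain H7, C7, N2, C3, N9, C8 thus links the hydrogen to the carbon that receives it. In the products, the former H7 sits on C8, where C8-H7 forms, while C7-H7 breaks. N2-C3 breaks and C8-N9 breaks, which cuts the molecule into three fragments: `[CH2:7]=[N:2]N`, `C[C:3]#[N:9]` and `C=C`. In the hydrazone fragment C7-N2 rises to a double bond. In the nitrile fragment the link between C3 and N9 is drawn triple. At the saddle point the reacting atoms form a ring of six atoms.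

Three bonds break and one forms in the same step. What does that cost, and where do the fragments lie against the reactant? A convention comes before any energy: barriers are counted from the minimum at the reactant end of the path; unless something else is named they are given in electronic energy, in the gas phase, at B3LYP-D3(BJ)/def2-SVP. On the geometry's own level the optimised saddle point stands for a barrier of 89.1 kcal/mol in electronic energy above the minimum at the reactant end of the path at B3LYP-D3(BJ)/def2-SVP in the gas phase. The fragments are reached with a reaction energy of 17.2 kcal/mol in electronic energy between the minima at the two ends of the path at B3LYP-D3(BJ)/def2-SVP in the gas phase.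

What does the dispersion term contribute? With the term left out, a single-point evaluation yields a barrier of 89.5 kcal/mol in electronic energy above the minimum at the reactant end of the path at B3LYP/def2-SVP//B3LYP-D3(BJ)/def2-SVP in the gas phase. As for the difference, at B3LYP-D3(BJ)/def2-SVP, in electronic energy, the D3(BJ) dispersion term moves the barrier, counted from the minimum at the reactant end of the path, by 0.4 kcal/mol, which counts as about the same.

Next come the two levels with the triple-zeta basis set. One of them assigns the step a barrier of 94.8 kcal/mol in electronic energy above the minimum at the reactant end of the path at M06-2X/def2-TZVP//B3LYP-D3(BJ)/def2-SVP in the gas phase, beside a reaction energy of 14.1 kcal/mol in electronic energy between the minima at the two ends of the path at M06-2X/def2-TZVP//B3LYP-D3(BJ)/def2-SVP in the gas phase. Against the geometry's own level, in electronic energy in the gas phase, the change from B3LYP-D3(BJ)/def2-SVP to M06-2X/def2-TZVP//B3LYP-D3(BJ)/def2-SVP raises the barrier, counted from the minimum at the reactant end of the path, by 5.6 kcal/mol. The other level returns a barrier of 94.9 kcal/mol in electronic energy above the minimum at the reactant end of the path at ωB97M-V/def2-TZVP//B3LYP-D3(BJ)/def2-SVP in the gas phase, beside a reaction energy of 12.6 kcal/mol in electronic energy between the minima at the two ends of the path at ωB97M-V/def2-TZVP//B3LYP-D3(BJ)/def2-SVP in the gas phase. For this last level, in electronic energy in the gas phase, the change from B3LYP-D3(BJ)/def2-SVP to ωB97M-V/def2-TZVP//B3LYP-D3(BJ)/def2-SVP raises the barrier, counted from the minimum at the reactant end of the path, by 5.8 kcal/mol.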